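Bonds to make and break come off the labels of `CC[N:7]=[N+:8]=[N-:6].C[C:1]#[C:4]c1ccccn1>>CC[n:7]1[n:8][n:6][c:4](-c2ccccn2)[c:1]1C`. As drawn, from left to right, this step is a 1,3-dipolar cycloaddition of an azide to an alkyne. New on the product side are N7-C1 and N6-C4, two bonds that form. No bond breaks outright as drawn; N7-N8, N8-N6 and C1-C4 stay in place as ring bonds, and each was a multiple bond on the reactant side. The left side has two molecules. Ethyl azide is a chain of three nitrogens: N7 carries the ethyl group and is double-bonded to N8, which bears a formal plus charge and is double-bonded to N6. That terminal nitrogen bears a formal minus charge and has no substituent. In the alkyne, C1 is triple-bonded to C4. A methyl group stands on C1, and C4 carries a pyridine ring, attached through the ring carbon next to the pyridine nitrogen. The right side has one molecule, a neutral triazole, whose ring of five atoms runs N7, N8, N6, C4, C1 and back to N7. Its three substituents stand on neighbouring ring atoms: ethyl on N7 beside methyl on C1, and methyl beside the pyridine ring on C4. N8 and N6 carry no substituent. Both levels are run on one set of geometries, from B3LYP-D3(BJ)/def2-SVP; by reaction energy is meant the difference between the separate, relaxed molecules of the two sides; the comparison is of electronic energies in the gas phase. This step's reaction energy is -75.4 kcal/mol at M06-2X/def2-TZVP and -79.3 kcal/mol at ωB97M-V/def2-TZVP; that is a shift of -3.9 kcal/mol. Within the class, over 427 counted steps, the median shift is -3.5 kcal/mol, with eight of ten between -4.5 kcal/mol and -3.1 kcal/mol; this step is among those counted and lies inside that span. As to a further step of the class, take 3.5 kcal/mol off its reaction energy at M06-2X/def2-TZVP to estimate the one at ωB97M-V/def2-TZVP, give or take 1.0 kcal/mol (how far the span above reaches from its median); the margin is on the shift between the two levels alone, not on how accurate either level is. Applied to this step, the rule turns -75.4 kcal/mol into -78.9 kcal/mol (less 3.5 kcal/mol), where ωB97M-V/def2-TZVP gives -79.3 kcal/mol, a gap of 0.4 kcal/mol, inside the margin.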